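Which bonds change in the step `C[B:9](C)[CH2:2]/[CH:7]=[CH:3]\c1ccccc1F>>C[B:9](C)[C@@H:3](c1ccccc1F)[CH:7]=[CH2:2]`, and how high is its barrier? The step drawn here, read from left to right, is a 1,3-borotropic shift of an allylboron compound.

B9-C3 has to be made and B9-C2 has to be broken. One bond therefore forms and one breaks, both at the boron atom. The two remaining changes lie in the carbon chain: C2-C7 rises to a double bond and C7-C3 drops to a single bond.

The reactant is an uncharged molecule with an open-chain allylboron unit. Its boron atom, B9, carries three carbon substituents: two methyl groups and the methylene carbon C2. The two methyl groups stay on B9 throughout the step. C2 is bonded to C7, and C7 is joined to C3 by a double bond, drawn cis, with C2 and the aryl ring on the same side. C7 and C3 each carry one hydrogen. The aryl group on C3 is a benzene ring with one fluorine, on the ring carbon next to the one attached to C3. No bond of that ring or of its fluorine appears among the changes.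

Reactant and product are isomers, made of the same atoms. New in the product are the bond from B9 to C3 and a terminal vinyl group, with C2 as its methylene end. C3 now bears B9, the aryl ring, C7 and one hydrogen, four different groups, and it is drawn as a stereocentre of one configuration.

Gas phase, electronic energies, barriers from the reactant at its lowest located minimum; the geometries come from B3LYP-D3(BJ)/def2-SVP. At B3LYP-D3(BJ)/def2-SVP this step's barrier is 16.0 kcal/mol, at B3LYP-D3(BJ)/def2-TZVP 18.2 kcal/mol: a move by +2.2 kcal/mol. Of its class 131 steps are computed alike: for them that move has a median of +2.1 kcal/mol, and eight of ten lie between +1.6 kcal/mol and +3.0 kcal/mol: this step lies inside that span. For a next step of this class computed alike: add the class's median to the barrier at B3LYP-D3(BJ)/def2-SVP and allow for 0.9 kcal/mol: in eight of ten or more of these steps the sum lay that near the barrier at B3LYP-D3(BJ)/def2-TZVP. For this step the sum is 18.1 kcal/mol and the barrier at B3LYP-D3(BJ)/def2-TZVP 18.2 kcal/mol: 0.1 kcal/mol apart, within the allowance; with nothing added the two barriers lie 2.2 kcal/mol apart; this step is itself among the 131 steps counted.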